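What can be read off the drawing before any number is asked for? The reactant `C[C:3](N)([NH2:7])[NH:5]/[CH:9]=N/N` has a carbon, C3, that bears a methyl group, an amino group that takes no part, the amino nitrogen N7 and the nitrogen N5. N5 carries one hydrogen and is joined to C9. C9 bears one hydrogen and is doubly bonded to a nitrogen that carries a terminal amino group. The products are `[H]/[N:5]=[C:3](\C)N` and `N/N=[CH:9]/[NH2:7]`. Comparing the two sides, N7-C9 forms, N5-C9 breaks and C3-N7 breaks, while C3-N5 rises to a double bond. The reacting atoms C3, N7, C9 and N5 form a ring of four atoms at the transition state.

What would one expect from this alone? The forecaster reasoned that C9 is an electrophilic imine carbon and that the lone pair of N7 sits close to it. It reasoned that attack of N7 on C9 should open the sequence, so that the new bond would change before N5-C9 gives way. The forecaster pictured a single saddle with amine attack and then fragmentation, and it thought of these as two stages. The forecaster argued that a downhill step should pull the saddle toward the reactant side, while the four-membered ring would demand reorganisation of the bonds, and it concluded that the transition state should be central. The forecaster weighed the cost of the small ring against the push of the nitrogen lone pairs on C3, and it expected a barrier set by that balance.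

Two conventions have to be known before any number means anything. On energies: unless something else is named, an energy here is an electronic energy at B3LYP-D3(BJ)/def2-SVP in the gas phase, and a barrier is counted from the minimum at the reactant end of the path. On bonds: the bond orders are of Wiberg's kind, in the IAO basis.

Where do N7 and C9 stand on the way up, and what has that cost? In the calculation, at 26% of the stretch of the path in which the bonds change the electronic energy at B3LYP-D3(BJ)/def2-SVP in the gas phase is 49.7 kcal/mol above the minimum at the reactant end of the path, with N7-C9 at 1.98 Å (bond order 0.26), N5-C9 at 1.47 Å (0.96), C3-N7 at 1.48 Å (0.94).

The next thing to look at is the top of the path, and the three bonds there. At the saddle point, at 59% of that stretch the energy is 67.8 kcal/mol, with N7-C9 at 1.51 Å (bond order 0.86), N5-C9 at 1.80 Å (0.55), C3-N7 at 1.58 Å (0.77).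

How do the bonds stand against each other at that point? The bond orders say that at the transition state, N7-C9 is further along than N5-C9, and at the transition state, C3-N7 is less advanced than N7-C9.

Which of the bonds at C9 changes when? The calculation finds that N7-C9 is half changed at 39% of the stretch of the path in which the bonds change, and that N5-C9 is half changed at 57% of that stretch. The remaining bond has its own mark: C3-N7 is half changed at 77% of that stretch.

The sequence at C9 is then settled: the blind forecast that N7-C9 would change before N5-C9 along the path holds: along the path N7-C9 changes before N5-C9. As for the number of stages, the forecast that the path would run in two stages does not hold: the path has a single stage. The forecast that the transition state would be central holds: judged by how far the bond changes have come, the transition state is central.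

How high is the climb? The path's own top corresponds to a barrier of 67.8 kcal/mol in electronic energy above the minimum at the reactant end of the path at B3LYP-D3(BJ)/def2-SVP in the gas phase. A second level on the same geometries yields a barrier of 64.2 kcal/mol in electronic energy above the minimum at the reactant end of the path at ωB97M-V/def2-TZVP//B3LYP-D3(BJ)/def2-SVP in the gas phase. On the height, the blind forecast of 35.0 kcal/mol for the barrier in electronic energy above the minimum at the reactant end of the path at B3LYP-D3(BJ)/def2-SVP in the gas phase lies 32.8 kcal/mol under the calculated value.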